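`C[S:6]C(F)(F)F.CC(C)[C:3](=[O:4])[O:5][OH:9]`

At the reacting sulfur S6 of the sulfide sit a methyl group and a trifluoromethyl group, and next to the peroxide oxygens of the peracid stands the carbonyl carbon C3, which carries an isopropyl group. The reaction as drawn is `C[S:6]C(F)(F)F.CC(C)[C:3](=[O:4])[O:5][OH:9]>>C[S@@:6](C(F)(F)F)=[O:9].CC(C)[C:3]([OH:4])=[O:5]`. The step drawn here, read from left to right, is an oxidation of a sulfide or thiophene at sulfur by a peracid. The sulfide `C[S:6]C(F)(F)F` has S6 bonded to two carbon atoms and to no oxygen; the carbon of its trifluoromethyl group bears three fluorine atoms. The peracid `CC(C)[C:3](=[O:4])[O:5][OH:9]` holds a chain that runs from C3 through O5 and O9 to H9. C3 holds O4 by a double bond and O5 by a single bond, O5 is joined to O9 by the peroxide bond, and O9 is the terminal oxygen, bearing H9. O4 carries no hydrogen in this reactant. The terminal oxygen changes partners: S6-O9 forms, O9-O5 breaks and O9-H9 breaks. H9 stays within the peracid's own atoms, where the new H9-O4 bond ties it to the carbonyl oxygen of the reactant. Within the same unit, O5-C3 rises to a double bond and C3-O4 drops to a single bond. The bonds to the methyl, trifluoromethyl and isopropyl groups stay as drawn. The products are the sulfoxide `C[S@:6](=[O:9])C(F)(F)F`, in which S6 now bears O9 and is drawn with a defined configuration, and the carboxylic acid `CC(C)[C:3](=[O:5])[OH:4]`, in which C3 bears a doubly bonded O5 and O4 bears the former H9. On geometries from B3LYP-D3(BJ)/def2-SVP throughout: electronic energies in the gas phase, with barriers from the separated molecules. This step's barrier is 26.1 kcal/mol at M06-2X/def2-TZVP and 23.2 kcal/mol at ωB97M-V/def2-TZVP: it moves by -2.9 kcal/mol. For that change the class's median is -3.1 kcal/mol over 56 steps computed alike; eight of ten lie between -3.6 kcal/mol and -2.9 kcal/mol; this step lies at the upper edge of that span. The barrier at M06-2X/def2-TZVP with the class's median added came within 0.5 kcal/mol of the barrier at ωB97M-V/def2-TZVP in eight of ten or more of these steps: allow for as much on a next step of the class. On this step itself 26.1 kcal/mol with the median added gives 23.0 kcal/mol, 0.2 kcal/mol from the 23.2 kcal/mol at ωB97M-V/def2-TZVP: within that allowance.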